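Which bonds are made and broken in the step `C[c:7]1nc[cH:5][n:4][n:2]1.OC[C:8]#[CH:1]>>C[c:7]1nc[cH:5][c:8](CO)[cH:1]1.[N:4]#[N:2]`, and where does this step stand in its class? C7-C1 and C5-C8 have to be made, and C7-N2 and N4-C5 have to be broken.

The step drawn here, read from left to right, is a Diels-Alder reaction of a triazine or pyridazine with an alkyne in which dinitrogen leaves in the same kinetic step. From the saddle point the path followed at this level leads down to the aromatic ring and dinitrogen and passes the bicyclic adduct's geometry without stopping at a minimum.

The left side holds two molecules. The triazine is a six-membered ring of three nitrogen atoms and three carbon atoms, with N2 and N4 as neighbours. C7 bears a methyl group and stands between N2 and the third ring nitrogen. C5 bears one hydrogen and stands between N4 and the unlabelled ring carbon. The alkyne is a three-carbon alcohol: its terminal carbon C1 bears one hydrogen, C8 bears a hydroxymethyl group, and a triple bond joins C1 to C8. The right side also holds two molecules. The ring product is a pyridine, a six-membered ring with one nitrogen atom, in which C7, C1, C8 and C5 stand in a row and C1-C8 is a ring bond. The unlabelled nitrogen and the unlabelled carbon of the triazine complete this ring, and C8, with its hydroxymethyl group, stands para to the ring nitrogen. The other product is dinitrogen, made of N2 and N4, whose N2-N4 link is a ring bond in the triazine and a triple bond here.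

Both levels are run on one set of geometries, from B3LYP-D3(BJ)/def2-SVP; a reaction energy is the difference between the separate, relaxed molecules of the two sides; the energies are electronic, in the gas phase. From B3LYP-D3(BJ)/def2-SVP to B3LYP-D3(BJ)/def2-TZVP this step's reaction energy goes from -99.6 kcal/mol to -97.9 kcal/mol; that is a shift of +1.7 kcal/mol. For this class (156 counted steps), the shift has its median at +1.0 kcal/mol; 0.0 kcal/mol to +1.7 kcal/mol holds eight of ten; this step is among those counted and lies at the upper end of that span. For a further step of this class, add 1.0 kcal/mol to its reaction energy at B3LYP-D3(BJ)/def2-SVP to estimate the one at B3LYP-D3(BJ)/def2-TZVP, with a margin of 1.0 kcal/mol (how far the span above reaches from its median); that margin is on the change of level alone. On this step: -99.6 kcal/mol plus 1.0 kcal/mol gives -98.6 kcal/mol, where B3LYP-D3(BJ)/def2-TZVP gives -97.9 kcal/mol, a gap of 0.7 kcal/mol, inside the margin.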